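How high is the barrier of this step, when I keep meeting several numbers for one and the same saddle point?

It is a good question, and we can take it slowly, starting from the structures as drawn: `C=C[N:1]=[N+:9]=[N-:7].O=C1OC[CH:2]=[CH:6]1>>C=C[N:1]1[N:9]=[N:7][C@@H:6]2C(=O)OC[C@H:2]12`. On the left stands a chain of three nitrogens. N1 carries the vinyl group, N9 in the middle has the formal positive charge, and N7 at the other end has the formal negative charge. The second molecule is a ring of five atoms with an ester group built into it. Its double bond joins C2 and C6. C6 stands next to the carbonyl carbon, and C2 stands next to the ring methylene, whose other neighbour is the ring oxygen.

Two bonds form, N1-C2 and N7-C6, and a new ring of five atoms closes through N1, N9, N7, C6 and C2. C2-C6 drops to a single bond, and N1-N9 drops to a single bond.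

The step drawn here, read from left to right, is a 1,3-dipolar cycloaddition of an azide to an alkene.

Now your question splits in two. Which kind of energy do we use for the height of the saddle point? And from which starting point do we count it?

Let us fix a convention for the moment: unless the sentence names something else, read every energy as electronic energy at ωB97M-V/def2-TZVP on geometries from B3LYP-D3(BJ)/def2-SVP in the gas phase and every barrier as measured from the separated molecules. On that footing the saddle point has a barrier of 20.1 kcal/mol above the separated molecules, in electronic energy at ωB97M-V/def2-TZVP//B3LYP-D3(BJ)/def2-SVP in the gas phase.

Take the kinds of energy one at a time. Zero-point energy is the vibrational energy that a molecule retains even in its lowest quantum state. With that term included, the step has a barrier of 21.1 kcal/mol above the separated molecules, in electronic energy with zero-point energy at ωB97M-V/def2-TZVP//B3LYP-D3(BJ)/def2-SVP in the gas phase.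

Enthalpy comes next, with a barrier of 20.5 kcal/mol above the separated molecules, in enthalpy at ωB97M-V/def2-TZVP//B3LYP-D3(BJ)/def2-SVP in the gas phase.

Free energy brings a barrier of 33.5 kcal/mol above the separated molecules, in free energy (harmonic, 1 atm) at ωB97M-V/def2-TZVP//B3LYP-D3(BJ)/def2-SVP in the gas phase. At the level of the geometries, going from electronic energy to free energy (harmonic, 1 atm) at B3LYP-D3(BJ)/def2-SVP in the gas phase raises the barrier, counted from the separated molecules, by 13.4 kcal/mol.

A separate treatment of the low modes gives a barrier of 34.1 kcal/mol above the separated molecules, in free energy (low modes after Grimme, 1 atm) at ωB97M-V/def2-TZVP//B3LYP-D3(BJ)/def2-SVP in the gas phase.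

A change of standard state leads to a barrier of 31.6 kcal/mol above the separated molecules, in free energy (harmonic, 1 M) at ωB97M-V/def2-TZVP//B3LYP-D3(BJ)/def2-SVP in the gas phase. With both changes made, the step has a barrier of 32.2 kcal/mol above the separated molecules, in free energy (low modes after Grimme, 1 M) at ωB97M-V/def2-TZVP//B3LYP-D3(BJ)/def2-SVP in the gas phase.

Up to here, every count began at the separated molecules. What happens when it begins at the complex that the two molecules form, the minimum at the reactant end of the path?

From that complex the saddle point has a barrier of 24.6 kcal/mol above the complex of the two partners, in electronic energy at ωB97M-V/def2-TZVP//B3LYP-D3(BJ)/def2-SVP in the gas phase. The free energy from the same start gives a barrier of 27.5 kcal/mol above the complex of the two partners, in free energy (harmonic, 1 atm) at ωB97M-V/def2-TZVP//B3LYP-D3(BJ)/def2-SVP in the gas phase.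

How far apart do the two starting points lie? Counted from the complex of the two partners the barrier in electronic energy at B3LYP-D3(BJ)/def2-SVP in the gas phase is 6.3 kcal/mol higher than counted from the separated molecules. The depth of the complex is no sharp number here: in a double-zeta basis close partners borrow each other's basis functions, and that lowers both the complex and the transition state by a few kcal/mol against the separated molecules.

That leaves the far side of the saddle point, where the new ring is closed. Where does the step lead?

The step has a reaction energy that comes to -18.9 kcal/mol between the minima at the two ends of the path, in electronic energy at ωB97M-V/def2-TZVP//B3LYP-D3(BJ)/def2-SVP in the gas phase.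

The step shows a reaction energy that comes to -15.0 kcal/mol between the minima at the two ends of the path, in electronic energy at B3LYP-D3(BJ)/def2-SVP in the gas phase.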